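Groups at the reacting atoms, straight from the drawing of `COC(=O)[CH:4]=[N+:8]=[N-:6].CC(C)[C:2]#[CH:7]>>COC(=O)[C@@H:4]1[N:8]=[N:6][CH:7]=[C:2]1C(C)C`: C4 carries a methyl ester group and one hydrogen, C2 carries an isopropyl group, and C7 carries one hydrogen.

As drawn, from left to right, this step is a 1,3-dipolar cycloaddition of a diazo compound to an alkyne.

Left side, two molecules. The diazo compound is methyl diazoacetate, with the chain C4, N8, N6 joined by the double bonds C4-N8 and N8-N6, a formal plus charge on N8 and a formal minus charge on the end atom N6. The alkyne is a terminal one: C7 is its end carbon, C2 its inner carbon, and the triple bond C2-C7 joins them. Right side, one neutral molecule, with a ring of five atoms in the order C4, N8, N6, C7, C2. Two bonds are new: C4-C2 forms between the diazo carbon and the inner alkyne carbon, and N6-C7 forms between the end nitrogen and the end alkyne carbon. No atom leaves, and no bond is lost outright. C4-N8 drops to a single bond, and C2-C7 drops to a double bond. In the product, C4 has four single bonds, to its hydrogen, the ester carbon, N8 and C2, and it is a stereocentre as drawn.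

The geometries come from B3LYP-D3(BJ)/def2-SVP and stay the same at both levels; the comparison is of electronic energies in the gas phase; reaction energies are differences between the separate, relaxed molecules of the two sides. For this step the calculation gives a reaction energy of -46.4 kcal/mol at B3LYP-D3(BJ)/def2-SVP and of -48.1 kcal/mol at ωB97M-V/def2-TZVP; that is a shift of -1.7 kcal/mol. Within the class, over 479 counted steps, the shift has a median of -2.4 kcal/mol, eight of ten from -4.2 kcal/mol to -0.6 kcal/mol; this step, one of those counted, lies inside that span. With a further step of this class in hand, the estimate of the reaction energy at ωB97M-V/def2-TZVP is the value at B3LYP-D3(BJ)/def2-SVP less 2.4 kcal/mol; 1.8 kcal/mol is the margin, that span's farthest reach from its median; it is the shift's spread that the margin measures: how near either level comes to the true value is another matter. Applied to this step, the rule turns -46.4 kcal/mol into -48.8 kcal/mol (less 2.4 kcal/mol), against -48.1 kcal/mol at ωB97M-V/def2-TZVP, 0.7 kcal/mol away, inside the margin.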